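Question: for the fragmentation `C[C:7](=O)[CH:9](C)[CH2:8]C>>C/[CH:8]=[CH:9]/C.C[CH:7]=O`, what would a reader of the structures alone forecast for the barrier, for the changing bonds and for the look of the transition state, and what does the calculation give?

The forecaster thought at once of a ring of four atoms, and it reasoned that the carbonyl oxygen would take no part as an acceptor. The forecaster reasoned that the hydrogen would have to move between two carbons that are separating. It reasoned that overlap at the moving hydrogen would be poor, and that the new double bond would give little help while the carbon-carbon bond was still largely intact. A very large barrier was therefore expected. The forecaster thought that the methyl groups on the alkene carbons would help a little, and that the carbonyl group would ease acceptance of the hydrogen. The forecaster judged that the trade of bonds should cost energy, so it expected a late transition state. The breaking carbon-carbon bond should then be long and largely broken, and the forming bond to hydrogen was expected to be fairly short though stretched beyond a normal aldehyde value.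

What the drawn structures themselves say is brief. The reactant is `C[C:7](=O)[CH:9](C)[CH2:8]C`, and the products are `C/[CH:8]=[CH:9]/C` and `C[CH:7]=O`. Between reactant and products C7-H8 forms, C8-H8 breaks, C9-C7 breaks, and C9-C8 rises to a double bond. The four reacting atoms H8, C7, C8 and C9 make up the ring at the saddle point.

The RGD1 data set reports no path followed from this saddle point at a DFT level; it assigned the saddle point to this reaction with a trained classifier. The saddle point and the energies are the set's: electronic energies at B3LYP-D3/TZVP in the gas phase, each side as the set optimised it, each molecule on its own. Ours, at B3LYP-D3(BJ)/def2-SVP on the set's geometries, are the bond orders (Wiberg, IAO basis) and the IAO charges.

The geometry comes before the energies. The saddle point shows 1.23 Å for C7-H8 and 1.68 Å for C8-H8 and 1.74 Å for C9-C7 at the transition state. For the hydrogen between its two carbons, C8-H8 at the transition state, 1.68 Å, is longer than C7-H8, 1.23 Å. The bond orders describe the same picture: the calculation gives C7-H8 with a bond order of 0.63 at the transition state and C9-C8 with a bond order of 1.16. For the two breaking bonds, the bond order of C9-C7 at the transition state, 0.66, is larger than that of C8-H8, 0.22. As shares of each bond's change, C8-H8 stands at 77% of its change in bond order at the transition state, and C9-C7 stands at 32% of its change in bond order. The fact that goes with these shares is that C8-H8 is further along than C9-C7 at the transition state. For the forming bond, C7-H8 stands at 70% of its change in bond order at the transition state. Over the whole ring, on average the three forming and breaking bonds stand at 60% of their change in bond order. The calculation also gives a synchronicity of 0.77 at the transition state. The charges in the ring are 0.25 e on C7 at the transition state and -0.17 e on C9.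

Now the energies. The calculation gives a barrier above the reactant that comes to 76.4 kcal/mol. For the two sides it gives a 25.6 kcal/mol reaction energy. For the other direction it gives a 50.8 kcal/mol reverse barrier above the separate products.

The verdicts come item by item. On the height: the blind forecast of 78.0 kcal/mol for the barrier lies 1.6 kcal/mol over the calculated value and counts as a hit. On the forming bond to hydrogen: the blind forecast of 1.40 Å for C7-H8 at the transition state is 0.17 Å longer than the calculated value. On the breaking carbon-carbon bond: the forecast of 2.15 Å for C9-C7 is 0.41 Å longer than the calculated value. On the position of the saddle point: the blind forecast that the transition state would be late does not hold: the transition state is central.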